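`C[N+:9](C)([O-:1])[CH2:3][CH2:2]C1CCC1`

What exactly changes in this step, and what do I allow for on its barrier?

Let us begin with the groups at the reacting atoms, as drawn. N9 carries a formal positive charge and bears two methyl groups, the oxygen O1 with its formal negative charge, and the methylene carbon C3. C3 is bonded to C2, which holds H2 and a cyclobutyl ring. Here is the whole step: `C[N+:9](C)([O-:1])[CH2:3][CH2:2]C1CCC1>>C[N:9](C)[OH:1].C1CC([CH:2]=[CH2:3])C1`.

As drawn, from left to right, this step is a Cope elimination.

Now take the bonds one at a time. The H2-C2 bond breaks and the H2-O1 bond forms. The C3-N9 bond breaks as well, in the same step. That makes one bond formed and two broken, and the step turns one molecule into two. H2 and N9 are both lost from the carbon chain, and they are lost from neighbouring carbons. The C2-C3 bond rises to a double bond, with C3 as a terminal methylene end. The other product is a hydroxylamine: N9 and O1 have no formal charge any more, and O1 is now a hydroxyl group on N9.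

Geometries from B3LYP-D3(BJ)/def2-SVP; on them electronic energies in the gas phase, barriers from the reactant at its lowest located minimum.

The barrier of this step: 28.5 kcal/mol at M06-2X/def2-TZVP; 27.5 kcal/mol at ωB97M-V/def2-TZVP; the move, -1.0 kcal/mol.

Its class, 58 steps computed alike, has a median of -0.7 kcal/mol for that change, with eight of ten from -1.0 kcal/mol to 0.0 kcal/mol: this step lies at the lower edge of that span.

The barrier at ωB97M-V/def2-TZVP of a next step computed alike is estimated by its barrier at M06-2X/def2-TZVP with the class's median added, give or take 0.7 kcal/mol: of the steps counted, eight of ten or more bear that out.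

If nothing is added, this step's barrier at M06-2X/def2-TZVP is 1.0 kcal/mol off the one at ωB97M-V/def2-TZVP; the sum with the median, 27.8 kcal/mol, is 0.3 kcal/mol off, within the allowance.

This step is itself among the 58 steps counted.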